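The forecaster's first thought on seeing `CC(C)[N:3]=[N+:5]=[N-:9].c1coc(C[C:8]#[CH:6])n1>>CC(C)[n:3]1[n:5][n:9][c:8](Cc2ncco2)[cH:6]1` was that neither molecule should be electronically activated. As drawn, from left to right, this step is a 1,3-dipolar cycloaddition of an azide to an alkyne. Partner A is `CC(C)[N:3]=[N+:5]=[N-:9]`, which bears N3, N5 and N9, and partner B is `[CH:6]#[C:8]Cc1ncco1`, which bears C6 and C8. Partner A is a chain of three nitrogens, N3, N5 and N9, with the isopropyl group on N3. Partner B ends in a carbon-carbon triple bond between C6 and C8. C6 carries a hydrogen, and C8 carries a methylene group that leads to a five-membered ring holding oxygen and nitrogen. On the right of the drawing, N3-C6 and N9-C8 are new bonds, and N3, N5, N9, C8 and C6 make up a five-membered ring.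

To the forecaster the isopropyl group on N3 was a weak donor. The forecaster thought the methylene group would insulate the ring from C8, leaving an alkyl-like substituent with a mild inductive pull. It reasoned that the frontier-orbital gaps would be large in both directions. It concluded that the barrier should be that of a plain azide meeting an unactivated alkyne. The forecaster expected N3-C6 to be the shorter contact and N9-C8 the longer one, with C6 an open terminal carbon and C8 the more substituted end. It concluded that the transition state would be central, and that the strongly exothermic outcome would not pull it late.

Each of these claims needs testing, one quantity at a time. What has to be known about the geometry? At the transition state the reacting atoms form a ring of five atoms, and the question is how wide its two open sides stand. The optimised saddle point has N3-C6 measuring 2.17 Å at the transition state, and the forecast of 2.18 Å for N3-C6 proved 0.01 Å too long, which counts as a hit. At the N9 end the structure shows N9-C8 measuring 2.21 Å. The forecast of 2.30 Å for N9-C8 proved 0.09 Å too long, which counts as a hit. N3-C6 at the transition state, 2.17 Å, is shorter than N9-C8, 2.21 Å. What must these contacts become? The minimum on the far side has N3-C6 measuring 1.36 Å at the product end of the path and N9-C8 measuring 1.36 Å.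

How much bonding do the contacts at the saddle point amount to? That takes a definition: the charges are IAO charges and the bond orders are of Wiberg's kind, in the IAO basis, at B3LYP-D3(BJ)/def2-SVP. In the calculation the two contacts stand at N3-C6 with a bond order of 0.29 at the transition state and N9-C8 with a bond order of 0.28. And what remains of the bonds that give up order along the path? The same structure holds N3-N5 with a bond order of 1.47, N5-N9 with a bond order of 2.12 and C6-C8 with a bond order of 2.55.

How much of the journey do those orders represent? N3-C6 has covered 22% of the way to its product bond order, and N9-C8 has covered 21% of the way to its product bond order. The two forming bonds have made 22% of their change in bond order on average. At the transition state, N3-C6 and N9-C8 are about equally far along. Does the path pause anywhere on its way? The path runs in one stage, and along the path N3-C6 and N9-C8 change together. On the position of the saddle point along the path, the blind forecast that the transition state would be central does not hold: the saddle point is early.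

Next come the electrons. Which pair of frontier orbitals stands closer? The gap from the HOMO of partner B to the LUMO of partner A at B3LYP-D3(BJ)/def2-SVP, 6.2 eV, is smaller than the gap from the HOMO of partner A to the LUMO of partner B at B3LYP-D3(BJ)/def2-SVP, 6.6 eV. Has charge crossed from one molecule to the other by the saddle point? The computed structure has a net charge of 0.02 e on partner A at the transition state and a net charge of -0.02 e on partner B at the transition state. What of the atoms at one contact? The path records -0.30 e on N3 at the reactant end of the path and -0.20 e on N3 at the transition state. Across that contact stand -0.23 e on C6 at the reactant end of the path and -0.20 e on C6 at the transition state.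

What remains is the cost of the climb, and that needs a convention: unless something else is named, barriers are counted from the complex of the two partners and given in electronic energy, in the gas phase, at ωB97M-V/def2-TZVP//B3LYP-D3(BJ)/def2-SVP. How is the price of reshaping shared between the two molecules? The electronic distortion energy of partner B at B3LYP-D3(BJ)/def2-SVP in the gas phase, 7.7 kcal/mol, is smaller than that of partner A, 17.9 kcal/mol. Set against these distortions stands an electronic interaction energy of -12.2 kcal/mol between the two distorted partners at the transition state at B3LYP-D3(BJ)/def2-SVP in the gas phase. What lies between the two ends of the path? The calculation arrives at a -74.6 kcal/mol reaction energy between the minima at the two ends of the path, in electronic energy at ωB97M-V/def2-TZVP//B3LYP-D3(BJ)/def2-SVP in the gas phase. And how high is the saddle point itself, and how much does that height depend on the method? Keeping the structures of the saddle point and of the minima on both sides as B3LYP-D3(BJ)/def2-SVP gave them, the barrier in electronic energy above the complex of the two partners in the gas phase is 17.9 kcal/mol at B3LYP-D3(BJ)/def2-SVP, 20.2 kcal/mol at B3LYP-D3(BJ)/def2-TZVP, 22.6 kcal/mol at M06-2X/6-311+G(d,p), 19.2 kcal/mol at PBE0-D3(BJ)/def2-TZVP and 22.0 kcal/mol at ωB97M-V/def2-TZVP. The blind forecast of 27.0 kcal/mol for the barrier in electronic energy above the complex of the two partners at ωB97M-V/def2-TZVP//B3LYP-D3(BJ)/def2-SVP in the gas phase proved 5.0 kcal/mol too high.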